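The fluoro member starts from `C[C:3](F)=[C:5]=O`, the chloro member from `C[C:3](Cl)=[C:5]=O`, and both meet the same aldehyde, `COC(=O)OC[CH:8]=[O:4]`. In each ketene, C3 carries a methyl group and one halogen and is double-bonded to C5, the carbon that holds the ketene oxygen. C8 is the aldehyde carbon, attached to a methylene group that carries a methyl carbonate, and O4 is the aldehyde oxygen. C3-C8 forms and C5-O4 forms. C3-C5 drops to a single bond, and C8-O4 drops to a single bond. The product is a lactone with a four-membered ring. The one change sits directly on C3: fluorine in the fluoro member, chlorine in the chloro member. C3 is an atom that gains a bond.

From the structures the forecaster expected negative charge to gather on C3 at the transition state. It reasoned that a large, polarizable chlorine would take up that charge. The forecaster thought that the lone pairs of fluorine would repel the charge and, mistakenly, that fluorine would make C3 reluctant to rehybridize, when fluorine in fact eases the change of its carbon from trigonal to tetrahedral. The forecaster concluded that the chloro member would have the lower barrier. It also guessed how wide the gap would be.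

Energies are given in electronic energy at ωB97M-V/def2-TZVP//B3LYP-D3(BJ)/def2-SVP in the gas phase, unless something else is named, and a barrier is counted from the separated molecules. On the order of the two barriers, the blind forecast that the chloro member would have the lower barrier does not hold: the barrier in electronic energy above the separated molecules at ωB97M-V/def2-TZVP//B3LYP-D3(BJ)/def2-SVP in the gas phase for the chloro member, 24.4 kcal/mol, is higher than that for the fluoro member, 18.2 kcal/mol. The blind forecast of 2.0 kcal/mol for the gap by which the chloro member would lie below the other, both barriers taken in electronic energy above the separated molecules at ωB97M-V/def2-TZVP//B3LYP-D3(BJ)/def2-SVP in the gas phase, came out 8.2 kcal/mol too large. In the calculation, the barrier in electronic energy above the separated molecules at ωB97M-V/def2-TZVP//B3LYP-D3(BJ)/def2-SVP in the gas phase of the fluoro member lies 6.2 kcal/mol below that of the chloro member. As a second reading, the barrier in electronic energy above the separated molecules at B3LYP-D3(BJ)/def2-SVP in the gas phase for the chloro member, 18.4 kcal/mol, is higher than that for the fluoro member, 12.7 kcal/mol.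

Now the two transition states, beginning at the carbon that holds the halogen. The bond orders are of Wiberg's kind, in the IAO basis and the charges are IAO charges, at B3LYP-D3(BJ)/def2-SVP. At the bond C3 is making, the two members are about the same in the share of its change in bond order that C3-C8 has made and the charge on C8, all at the transition state. Turning to C5-O4 in the computed structures, the share of its change in bond order that C5-O4 has made at the transition state of the chloro member, 57%, is larger than that at the transition state of the fluoro member, 40%. Within the chloro member, C5-O4 is further along than C3-C8 at the transition state of the chloro member.

The remaining reacting atoms carry charges of their own. The charge on C3 at the transition state of the fluoro member, 0.16 e, is more positive than that at the transition state of the chloro member, -0.16 e. At the ketene carbon, the charge on C5 at the transition state of the chloro member, 0.42 e, is more positive than that at the transition state of the fluoro member, 0.39 e, and at the aldehyde oxygen, the charge on O4 at the transition state of the chloro member, -0.30 e, is more positive than that at the transition state of the fluoro member, -0.37 e.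

The step ends at the lactone, and as computed, the reaction energy in electronic energy between the separate, relaxed molecules of the two sides at ωB97M-V/def2-TZVP//B3LYP-D3(BJ)/def2-SVP in the gas phase for the chloro member, -40.6 kcal/mol, is higher than that for the fluoro member, -47.4 kcal/mol.

Does the share of change made by C5-O4 go along with the barrier here?

In this pair the lower barrier in electronic energy above the separated molecules at ωB97M-V/def2-TZVP//B3LYP-D3(BJ)/def2-SVP in the gas phase goes with the smaller share of its change in bond order that C5-O4 has made at the transition state.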